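Which bonds change between the labelled atoms of this step, and what stands at those atoms as drawn? The reactant `CO[C@@:6]1(C[Si](C)(C)C)[CH:5]=[CH:1][C:3]1=O` carries a methoxy group and a trimethylsilylmethyl group on C6 and a carbonyl oxygen on C3, and the product is `CO/[C:6](C[Si](C)(C)C)=[CH:5]/[CH:1]=[C:3]=O`. The step drawn here, read from left to right, is an electrocyclic ring opening of a cyclobutenone to a vinylketene. The reactant is drawn with a four-membered ring. C3 is bonded to C1 and C6, C5 is bonded to C1 and C6, and C1 and C5 each bear one hydrogen. C6 is a stereocentre and bears no hydrogen. The step breaks one bond, C3-C6, and forms none. C1-C5 drops to a single bond. C5-C6 rises to a double bond. C3-C1 rises to a double bond, and C3 ends as the ketene carbon, with double bonds to C1 and to oxygen. The product is an open chain that runs from that oxygen through C3, C1 and C5 to C6. Across C5-C6 the methoxy group is drawn trans to C1, and the trimethylsilylmethyl group is drawn cis to it. The geometries are those optimised in the gas phase, and a solvent model enters by single-point energies on them; one level serves throughout, B3LYP-D3(BJ)/def2-SVP, and the energies are electronic; a barrier is counted from the reactant at its lowest located minimum. For this step a barrier of 24.4 kcal/mol in the gas phase stands beside one of 24.6 kcal/mol in a conductor-like polarizable continuum model of toluene, and the shift is +0.2 kcal/mol. With 919 steps of this class counted, this change of medium moves the barrier by +0.8 kcal/mol in the median; +0.3 kcal/mol to +1.1 kcal/mol covers eight of ten steps; this step belongs to those counted and lies below that span. For a further step that belongs to this class, its barrier in the gas phase plus 0.8 kcal/mol stands for the one in the conductor-like model of toluene, in most cases within 0.5 kcal/mol, the farthest that the span runs from its median; that margin is on the change of medium alone; at 0.5 kcal/mol the margin is over half of the median's 0.8 kcal/mol: the rule says which way the barrier shifts rather than how far. With this step's own numbers the rule reads 24.4 kcal/mol plus 0.8 kcal/mol, or 25.2 kcal/mol; in the conductor-like model of toluene the calculation finds 24.6 kcal/mol, a distance of 0.6 kcal/mol, outside the margin; with nothing added the gap would be 0.2 kcal/mol: on this step the rule does worse than leaving the barrier as it is.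

How often such an estimate holds was counted on some computed cases of the class; for further cases it may hold less often.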